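Let us start with what stands on the board. One molecule is `CC[CH:9]=[N+:5]=[N-:6]`: C9 carries an ethyl group and a hydrogen, and it is joined to N5, which bears the formal positive charge, with N6 as the terminal atom bearing the negative one. The other molecule is `NC(=O)[CH:4]=[CH2:8]`: C4 carries the primary amide group, and C8 is the unsubstituted methylene end.

In the product `CC[C@@H:9]1[N:5]=[N:6][CH2:8][C@@H:4]1C(N)=O` we read off the changes. C9-C4 forms and N6-C8 forms, so the ethyl-bearing carbon ends up next to the amide-bearing carbon, and the terminal nitrogen is joined to the methylene carbon. C9-N5 drops to a single bond, and C4-C8 drops to a single bond as well. The product as drawn is a ring of five members with a nitrogen-nitrogen double bond in it. At the saddle point the reacting atoms form a ring of five atoms, and the amide carbonyl group is s-trans to the reacting C4-C8 double bond.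

The geometries, the saddle point's and those of the minima on both sides, come from an optimisation at B3LYP-D3(BJ)/def2-SVP; every other level here is a single point on them. Before any energy goes on the board we fix our convention: energies are given in electronic energy at B3LYP-D3(BJ)/def2-SVP in the gas phase, unless something else is named, and a barrier is counted from the separated molecules.

What we ask is this. How high is the barrier of this step at each level? How far does the number differ when we leave the geometry's own level? And which way does each change go?

We take the shifts before the barriers, and we begin with the other basis set under the same functional name: in electronic energy in the gas phase, the change from B3LYP-D3(BJ)/def2-SVP to B3LYP-D3(BJ)/6-31G(d)//B3LYP-D3(BJ)/def2-SVP lowers the barrier, counted from the separated molecules, by 1.2 kcal/mol. Next on our list comes the second functional name, where in electronic energy in the gas phase, the change from B3LYP-D3(BJ)/def2-SVP to PBE0-D3(BJ)/def2-TZVP//B3LYP-D3(BJ)/def2-SVP moves the barrier, counted from the separated molecules, by 1.0 kcal/mol, which counts as about the same. Then the third name, with its two basis sets in turn. For one of them the calculation finds that in electronic energy in the gas phase, the change from B3LYP-D3(BJ)/def2-SVP to ωB97X-D/6-311+G(d,p)//B3LYP-D3(BJ)/def2-SVP raises the barrier, counted from the separated molecules, by 3.9 kcal/mol. For the other, in electronic energy in the gas phase, the change from B3LYP-D3(BJ)/def2-SVP to ωB97X-D/def2-SVP//B3LYP-D3(BJ)/def2-SVP raises the barrier, counted from the separated molecules, by 3.2 kcal/mol.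

Now we write the barriers themselves in one row, in that order of levels: on the geometries optimised at B3LYP-D3(BJ)/def2-SVP, the saddle point's and those of the minima on both sides, the barrier in electronic energy above the separated molecules in the gas phase comes to 6.2 kcal/mol at B3LYP-D3(BJ)/def2-SVP, 5.0 kcal/mol at B3LYP-D3(BJ)/6-31G(d), 7.2 kcal/mol at PBE0-D3(BJ)/def2-TZVP, 10.1 kcal/mol at ωB97X-D/6-311+G(d,p) and 9.4 kcal/mol at ωB97X-D/def2-SVP.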